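Start with what hangs on the reacting atoms. One molecule is `C/[N+:5]([O-:9])=[CH:8]/C#N`, a nitrone. N5 carries a methyl group and the terminal oxygen O9, and a double bond joins N5 to C8. C8 carries one hydrogen and the cyano group. The other molecule is `C1[CH:2]=[CH:6]1`, cyclopropene: a three-membered ring with a double bond between C2 and C6, each of these carbons bearing one hydrogen, and a methylene group closing the ring. C2 and C6 bear no substituent, and as drawn they are equivalent.

The whole change is `C/[N+:5]([O-:9])=[CH:8]/C#N.C1[CH:2]=[CH:6]1>>C[N:5]1[O:9][C@H:6]2C[C@H:2]2[C@H:8]1C#N`. Two bonds form, C8-C2 and O9-C6. C8-N5 drops to a single bond, and C2-C6 drops to a single bond. The product is a five-membered ring of N5, O9, C6, C2 and C8, fused to the three-membered ring through the shared C2-C6 bond. The methyl group stays on N5 and the cyano group stays on C8.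

So where is the fork? Both paths start from the same two molecules and change the same bonds, and at the transition state of either path the reacting atoms form a ring of five atoms. The paths go by two names. The exo path ends in `C[N:5]1[O:9][C@H:6]2C[C@H:2]2[C@H:8]1C#N`, and the endo path ends in `C[N:5]1[O:9][C@H:6]2C[C@H:2]2[C@@H:8]1C#N`. Drawn side by side, the two products differ in the configuration at C8, and the other ring centres read the same.

The forecaster thought that a linear, slender cyano group would be no burden near the ring methylene. The forecaster reasoned that the endo transition state would gain from that contact and from denser overlap of the two π systems, but was mistaken about the contact: it is the exo path that puts the cyano group on the same side as the methylene. By the same mistake, the forecaster reasoned that the exo path would forgo that contact and would bring the tetrahedral methyl group near the bridge, which in fact describes the endo path. The forecaster expected that the endo path would have the lower barrier.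

Unless something else is named, an energy here is an electronic energy at ωB97M-V/def2-TZVP on geometries from B3LYP-D3(BJ)/def2-SVP in the gas phase, and a barrier is counted from the separated molecules. The blind forecast that the endo path would have the lower barrier does not hold: the barrier in electronic energy above the separated molecules at ωB97M-V/def2-TZVP//B3LYP-D3(BJ)/def2-SVP in the gas phase on the exo path, 7.5 kcal/mol, and that on the endo path, 7.5 kcal/mol, are about the same.

Now the gap itself. The barrier in electronic energy above the separated molecules at ωB97M-V/def2-TZVP//B3LYP-D3(BJ)/def2-SVP in the gas phase of the endo path and that of the exo path lie 0.0 kcal/mol apart, which counts as about the same. The exo path and the endo path lie too close to name a winner.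

Next, the transition states themselves, and what the bonds are doing there. For all the bond talk from here on, bond orders are Wiberg bond orders in the IAO basis and charges are IAO charges, at B3LYP-D3(BJ)/def2-SVP. As for the position on the path, the transition state is early in both paths. On the exo side, the two bonds to watch are the ones that close the ring. At the exo transition state, O9-C6 and C8-C2 are about equally far along.

Now the endo transition state beside the exo one. The two paths are about the same in the mean share of their change in bond order that the two forming bonds have made, the charge on C8, the charge on O9, the charge on C2, the charge on C6 and the synchronicity, all at the transition state.

That leaves the products, the two fused ring systems that differ at C8. The reaction energy in electronic energy between the separate, relaxed molecules of the two sides at ωB97M-V/def2-TZVP//B3LYP-D3(BJ)/def2-SVP in the gas phase on the exo path, -58.8 kcal/mol, and that on the endo path, -59.3 kcal/mol, are about the same.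

Last check: how far the gap between the barriers hangs on the level. The barrier in electronic energy above the separated molecules at B3LYP-D3(BJ)/def2-SVP in the gas phase on the exo path, 3.0 kcal/mol, and that on the endo path, 3.6 kcal/mol, are about the same.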